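Note to self on the ring closure with loss of dihydrogen. On seeing the structures, the forecaster thought of a four-centre elimination of a hydrogen molecule. It reasoned that the two hydrogens would have to meet at short distance with poor overlap. The forecaster pictured the hydrogen from oxygen as proton-like, and it pictured the hydrogen from carbon as hydride-like. The forecaster also held that the nitrogen lone pair feeds the carbonyl carbon, so that this carbon would be a reluctant partner for the attacking oxygen. Closing a five-membered ring was expected to give only some help. On those reasons the forecaster expected a very costly barrier. It also expected the energy of reaction to be clearly positive. The forecaster inferred that the transition state would therefore look like the product side. The forecaster guessed a late transition state, with the breaking bond from carbon to hydrogen expected to be considerably stretched. It expected the new bond from oxygen to carbon to be still long but on the product-like side.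

Now what I can read off the drawing myself. The reactant is `C[C@@H](C[OH:6])N[CH:4]=O`, a formamide nitrogen on a carbon that also bears a methyl group and a hydroxymethyl arm. The products are `C[C@H]1C[O:6][C:4](=O)N1` and `[H][H]`. Four bonds change. O6-C4 forms, and this closes a five-membered ring. H6-H4 forms. C4-H4 breaks. O6-H6 breaks. The four reacting atoms O6, H6, H4 and C4 make a four-membered ring at the transition state. The stereocentre and the methyl group are bonded to none of these four atoms.

Geometry next, picture by picture. For the two bonds to hydrogen that break, the calculation gives C4-H4 at 1.11 Å in the reactant as the data set optimised it and O6-H6 at 0.99 Å. At the saddle point the calculation gives lengths of 0.97 Å for H6-H4 and 1.93 Å for O6-C4 and 1.71 Å for C4-H4 and 1.29 Å for O6-H6 at the transition state. On the product side it gives O6-C4 at 1.39 Å in the products as the data set optimised them together and H6-H4 at 0.75 Å.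

A word on definitions for the next numbers: by bond order is meant the Wiberg bond order in the IAO basis, by charge the IAO charge, at B3LYP-D3(BJ)/def2-SVP on the data set's geometries. For the two forming bonds, the bond order of H6-H4 at the transition state, 0.45, is larger than that of O6-C4, 0.39. For the two breaking bonds, the bond order of O6-H6 at the transition state, 0.35, is larger than that of C4-H4, 0.26. As shares of each bond's change: C4-H4 stands at 71% of its change in bond order at the transition state, and O6-C4 stands at 39% of its change in bond order. The calculation finds that at the transition state, C4-H4 is further along than O6-C4. It also finds that C4-H4 is further along than H6-H4 at the transition state. Averaged over the ring, the four forming and breaking bonds have made 52% of their change in bond order on average at the transition state.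

The charges speak to the proton and hydride question. For the hydrogen on carbon the calculation gives H4 with a charge of 0.10 e in the reactant as the data set optimised it, against H4 with a charge of -0.18 e at the transition state. For the hydrogen on oxygen it gives H6 with a charge of 0.33 e in the reactant as the data set optimised it, against H6 with a charge of 0.22 e at the transition state. The carbon itself comes out as C4 with a charge of 0.30 e in the reactant as the data set optimised it, against C4 with a charge of 0.51 e at the transition state.

Energies now, with the convention stated once: energies are given in electronic energy at B97-D3/def2-mSVP in the gas phase, unless something else is named, and a barrier is counted from the reactant as the data set optimised it. The energies at B97-D3/def2-mSVP are those of the data set of Grambow, Pattanaik and Green; the set checked that the motion of the imaginary mode fits the bonds that change and reports no path followed down from the saddle point; bond orders, charges and any energy named at B3LYP-D3(BJ)/def2-SVP are ours, on the data set's geometries. The calculation gives a barrier of 75.3 kcal/mol in electronic energy at B97-D3/def2-mSVP in the gas phase (above the reactant as the data set optimised it). For the balance of the two sides it gives a reaction energy of 4.9 kcal/mol in electronic energy at B97-D3/def2-mSVP in the gas phase (between the two sides as the data set optimised them). For the way back it gives a reverse barrier of 70.3 kcal/mol in electronic energy at B97-D3/def2-mSVP in the gas phase (above the products as the data set optimised them together, as one complex).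

Verdicts, guess by guess, for my calibration. On the height: the blind forecast of 78.0 kcal/mol for the barrier in electronic energy at B97-D3/def2-mSVP in the gas phase (above the reactant as the data set optimised it) came out 2.7 kcal/mol too high. On the new ring bond: the blind forecast of 1.75 Å for O6-C4 at the transition state came out 0.18 Å too short. On the bond from the formyl carbon to its hydrogen: the forecast of 1.55 Å for C4-H4 came out 0.16 Å too short. On the position of the saddle point: the blind forecast that the transition state would be late does not hold: this is a central transition state.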